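What is the barrier of the step `CC[N@H+:6]([C@H]1CN(c2cc3c(cc2F)c(=O)c(C(=O)O)cn3C2CC2)[C@H]1C)[C@:1](Oc1ccccc1)(OC(C)(C)C)[O-:4].c1ccc[c:5](=[O:8])[nH:3]1>>CC(O[C@:1]([OH:4])([N:6]([C@@H]1[C@@H](N(c2c(cc3c(n(cc(c3=O)C(O)=O)C3CC3)c2)F)C1)C)CC)Oc1ccccc1)(C)C.c1c[n:3][c:5](cc1)[OH:8]`, and how long are O4-H3 and N6-H6 at its transition state?

On seeing these structures, the forecaster thought that the separated charges on N6 and O4 would be very costly in the gas phase. Neutralising them should release far more energy than the small cost of tautomerising the pyridone. The forecaster concluded that the step should be strongly downhill and that the transition state should come early. O4 should be a much stronger base than the pyridone nitrogen without its proton, and H3 should be stretched toward O4 in the reactants. The forecaster expected H3 to run ahead of H6. The pyridone should then take on pyridonate character, and that should make O8 basic enough to pull H6 from N6. The forecaster pictured H3 as largely on O4 at the saddle. H6 should be only moderately stretched from N6, and the forecaster reasoned that this proton would hold back. Loss of zero-point energy in the two stretching modes should bring the barrier down further. The forecaster judged that small entropic changes between the partners would matter little.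

Now the structures as drawn. In the substrate, N6 carries a positive charge and H6, while O4 carries a negative charge on C1. C1 also bears a phenoxy and a tert-butoxy group. The substrate holds a four-membered ring with one nitrogen atom as well as a cyclopropyl group, and the pyridone is a six-membered ring. Four bonds to hydrogen change: O4-H3 and H6-O8 form, N6-H6 and N3-H3 break. In the products, N6 is neutral, O4 bears the former H3 and O8 bears the former H6.

In kind, the step is a proton relay by way of 2-pyridone that turns a zwitterionic tetrahedral adduct into the neutral form.

The energies and coordinates were produced by the neural network potential OrbMol v2.

Barriers count from the starting minimum, in gas-phase free energy (1 atm, 298 K, Grimme's treatment of low modes); in that minimum the molecules form a single complex.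

For this step the calculation yields a barrier of 4.0 kcal/mol. The blind forecast of 2.5 kcal/mol for the barrier lies 1.5 kcal/mol under the calculated value. The start is one located arrangement of the partners, in one conformer, which need not be the lowest.

The bonds come next. Wiberg bond orders come from GFN2-xTB. The two bonds that H3 makes show O4-H3 with a bond order of 0.63 in the transition state and N3-H3 with a bond order of 0.22. The two bonds that H6 makes show N6-H6 with a bond order of 0.61 and H6-O8 with a bond order of 0.27. Two bonds between heavy atoms complete the account, with C1-O4 with a bond order of 1.09 and O8-C5 with a bond order of 1.33.

Then the lengths. Around H3, the optimised structures have N3-H3 of length 1.05 Å at the start of the path and N3-H3 at 1.50 Å at the saddle. The new bond to this hydrogen appears as O4-H3 at 1.00 Å at the end of the path and O4-H3 at 1.07 Å in the transition state. The forecast of 1.15 Å for O4-H3 is 0.08 Å longer than the calculated value.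

On the oxygen of the former pyridone, the other hydrogen shows H6-O8 of length 1.00 Å in the path's last minimum and H6-O8 at 1.39 Å in the transition state. H6-O8 at the transition state, 1.39 Å, is longer than O4-H3, 1.07 Å. On the nitrogen of the substrate, the same hydrogen has N6-H6 measuring 1.04 Å at the start of the path and N6-H6 at 1.15 Å at the saddle point. The guess of 1.20 Å for N6-H6 is 0.05 Å longer than the calculated value. The potential was trained to match ωB97M-V with def2-TZVPD. To match DFT on steps of this kind, the energy of the saddle point was lowered by three tenths of a kcal/mol.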